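The forecaster thought first of a ring closure in a single kinetic event. It pictured the three-atom unit of one molecule adding across the vinyl group of the other. The drawn structures show what has to happen. The reaction is `[CH:3]#[N+:1][O-:8].O=C(C1CC1)[CH:9]=[CH2:5]>>O=C(C1CC1)[C@@H:9]1[CH:3]=[N:1][O:8][CH2:5]1`. C3-C9 forms and O8-C5 forms, and the product holds a ring of five atoms made of C3, N1, O8, C5 and C9. The acyl group with its cyclopropyl ring stands on C9, while C5 is a methylene end. For the names, partner A is `[CH:3]#[N+:1][O-:8]`, which bears N1, C3 and O8, and partner B is `[CH2:5]=[CH:9]C(=O)C1CC1`, which bears C5 and C9.

How high should the barrier be? The forecaster reasoned that the carbonyl group would make C5 the more electrophilic carbon of the vinyl group. It reasoned that this orientation should be the less fortunate of the two, since the carbon-carbon bond would be made at the carbon that bears the acyl group. The forecaster judged that the s-trans arrangement would keep the acyl group out of the way of the incoming molecule. It expected a further cost from bringing two molecules into one. From these thoughts the forecaster inferred its value for the barrier.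

How long should the new bonds be at the saddle point? The forecaster argued that the carbon end of the three-atom unit would overlap sooner, since it thought that end the more polarizable one. The carbon-oxygen contact was expected to stay the longer of the two.

Where on the path should the saddle point lie? The forecaster reasoned that a small molecule of this kind would meet its partner with both contacts still long. It thought that the energy set free by ring formation should point the same way, toward an early position.

Now to the optimised saddle point, where the reacting atoms form a ring of five atoms and the carbonyl group is s-trans to the reacting C9-C5 double bond. The carbon-carbon contact comes out as a C3-C9 distance of 2.20 Å at the transition state. On this contact, the forecast of 2.20 Å for C3-C9 was exactly right, which counts as a hit. At the far end of the path the same pair of atoms shows a C3-C9 distance of 1.52 Å at the product end of the path.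

What of the contact between oxygen and the methylene end? Here the structure has an O8-C5 distance of 2.28 Å at the transition state. The forecast of 2.42 Å for O8-C5 was 0.14 Å too long, which counts as a hit. In the closed ring the calculation finds an O8-C5 distance of 1.45 Å at the product end of the path.

How far have the bonds come? A convention is needed here: bond orders are Wiberg bond orders in the IAO basis and charges are IAO charges, at B3LYP-D3(BJ)/def2-SVP. Counted in this way, C3-C9 stands at 30% of its change in bond order at the transition state, and O8-C5 stands at 27% of its change in bond order. Set side by side, the bond order of C3-C9 at the transition state, 0.29, and that of O8-C5, 0.25, are about the same. The bonds inside the two molecules are caught in the midst of their change, with C3-N1 with a bond order of 2.16 at the transition state, C9-C5 with a bond order of 1.60 and N1-O8 with a bond order of 1.42. As a single measure of all five bonds there is a synchronicity of 0.95 at the transition state, and along the path the bonds change in one stage. For the two new bonds as a pair, on average the two forming bonds stand at 28% of their change in bond order at the transition state. As to the place of the saddle point on the path, the blind forecast that the transition state would be early holds: this is an early transition state.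

What remains is the energy. The convention for it: unless something else is named, an energy here is a free energy (low modes after Grimme, 1 M) at ωB97M-V/def2-TZVP on geometries from B3LYP-D3(BJ)/def2-SVP in the gas phase, and a barrier is counted from the separated molecules. The closed ring is reached with a -31.7 kcal/mol reaction energy in free energy (low modes after Grimme, 1 M) between the separate, relaxed molecules of the two sides at ωB97M-V/def2-TZVP//B3LYP-D3(BJ)/def2-SVP in the gas phase. The climb to the saddle point is a barrier in free energy (low modes after Grimme, 1 M) above the separated molecules at ωB97M-V/def2-TZVP//B3LYP-D3(BJ)/def2-SVP in the gas phase that comes to 22.8 kcal/mol. Regarding this height, the blind forecast of 22.5 kcal/mol for the barrier in free energy (low modes after Grimme, 1 M) above the separated molecules at ωB97M-V/def2-TZVP//B3LYP-D3(BJ)/def2-SVP in the gas phase was 0.3 kcal/mol too low, which counts as a hit.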